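Two molecules meet in `CC[N+:6](=[CH2:8])[O-:2].CO/[CH:4]=[CH:7]/C>>CC[N:6]1[CH2:8][C@H:4](OC)[C@@H:7](C)[O:2]1`. In the first, N6 carries an ethyl group and stands between the methylene end C8 and O2; N6 bears the formal positive charge and O2 the formal negative one. In the second, C4 carries a methoxy group, C7 carries a methyl group, and a double bond joins C4 and C7.

What has to change? C8-C4 forms and O2-C7 forms. C8-N6 drops to a single bond, and C4-C7 drops to a single bond. The drawn product has a ring of five atoms: N6, C8, C4, C7 and O2. In that ring the methoxy group stands on C4 and the methyl group on C7. The step drawn here, read from left to right, is a 1,3-dipolar cycloaddition of a nitrone to an alkene.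

On which structures do the energies stand? The saddle point and the minima on both sides were optimised at B3LYP-D3(BJ)/def2-SVP, and every other level here is a single point on those geometries. At the saddle point the reacting atoms form a ring of five atoms, and the transition state is endo. Endo and exo go by the alkene's methyl group here, and not by its ether group.

How high is the barrier at the geometry's own level, and what is the energy balance of the step? Energies are given in electronic energy at B3LYP-D3(BJ)/def2-SVP in the gas phase and a barrier is counted from the separated molecules, unless something else is named. The calculation finds a 15.4 kcal/mol barrier above the separated molecules, in electronic energy at B3LYP-D3(BJ)/def2-SVP in the gas phase. For the two sides of the reaction it has a -28.9 kcal/mol reaction energy between the separate, relaxed molecules of the two sides, in electronic energy at B3LYP-D3(BJ)/def2-SVP in the gas phase.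

What does B3LYP/6-31G(d) give on the same geometries? Computed there, the step has a 22.6 kcal/mol barrier above the separated molecules, in electronic energy at B3LYP/6-31G(d)//B3LYP-D3(BJ)/def2-SVP in the gas phase. In electronic energy in the gas phase, the change from B3LYP-D3(BJ)/def2-SVP to B3LYP/6-31G(d)//B3LYP-D3(BJ)/def2-SVP raises the barrier, counted from the separated molecules, by 7.2 kcal/mol. The two sides of the reaction stand at a -24.6 kcal/mol reaction energy between the separate, relaxed molecules of the two sides, in electronic energy at B3LYP/6-31G(d)//B3LYP-D3(BJ)/def2-SVP in the gas phase.

Three levels remain, and they differ from one another in the basis set alone. What comes out at ωB97X-D/def2-SVP? In the calculation the step has a 17.8 kcal/mol barrier above the separated molecules, in electronic energy at ωB97X-D/def2-SVP//B3LYP-D3(BJ)/def2-SVP in the gas phase, and its two sides stand at a -35.3 kcal/mol reaction energy between the separate, relaxed molecules of the two sides, in electronic energy at ωB97X-D/def2-SVP//B3LYP-D3(BJ)/def2-SVP in the gas phase. In electronic energy in the gas phase, the change from B3LYP-D3(BJ)/def2-SVP to ωB97X-D/def2-SVP//B3LYP-D3(BJ)/def2-SVP raises the barrier, counted from the separated molecules, by 2.4 kcal/mol.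

And with ωB97X-D/6-311+G(d,p)? This single point yields a 20.4 kcal/mol barrier above the separated molecules, in electronic energy at ωB97X-D/6-311+G(d,p)//B3LYP-D3(BJ)/def2-SVP in the gas phase, beside a -31.0 kcal/mol reaction energy between the separate, relaxed molecules of the two sides, in electronic energy at ωB97X-D/6-311+G(d,p)//B3LYP-D3(BJ)/def2-SVP in the gas phase. In electronic energy in the gas phase, the change from B3LYP-D3(BJ)/def2-SVP to ωB97X-D/6-311+G(d,p)//B3LYP-D3(BJ)/def2-SVP raises the barrier, counted from the separated molecules, by 5.0 kcal/mol.

What remains is ωB97X-D/def2-TZVP. The last single point yields a 22.4 kcal/mol barrier above the separated molecules, in electronic energy at ωB97X-D/def2-TZVP//B3LYP-D3(BJ)/def2-SVP in the gas phase, beside a -29.3 kcal/mol reaction energy between the separate, relaxed molecules of the two sides, in electronic energy at ωB97X-D/def2-TZVP//B3LYP-D3(BJ)/def2-SVP in the gas phase. In electronic energy in the gas phase, the change from B3LYP-D3(BJ)/def2-SVP to ωB97X-D/def2-TZVP//B3LYP-D3(BJ)/def2-SVP raises the barrier, counted from the separated molecules, by 7.0 kcal/mol.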